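A forecaster working blind could see the structures, the bonds that change, the level of theory, the medium and the question put to it; no number of the calculation was open to it. What lay before it was this reaction: `Fc1c(F)c(F)c([S@:3]([S:9][CH3:8])=[O:6])c(F)c1F>>[CH2:8]=[S:9].Fc1c(F)c(F)c([S:3][OH:6])c(F)c1F`. The step drawn here, read from left to right, is a syn elimination of a thiosulfinate over five centres, giving a thiocarbonyl compound and a sulfenic acid. In the reactant S3 bears the pentafluorophenyl ring, O6 and S9. S9 in turn bears C8, the carbon of a methyl group, and H8 is one of the hydrogens on C8. As drawn, H8-O6 forms, and H8-C8 and S9-S3 break. C8-S9 rises to a double bond and S3-O6 drops to a single bond. At the transition state O6, S3, S9, C8 and H8 form a ring of five atoms.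

The forecaster reasoned that C8 was an unactivated methyl carbon. It thought the carbon-hydrogen bond there would be strong and would need a good stretch before O6 could take the hydrogen. That cost was expected to push the barrier up. Against it the forecaster argued that the sulfur-sulfur bond would be weak and long. Breaking that bond should cost less than breaking a carbon-sulfur bond. The long bonds of the two sulfur atoms should also make the five-membered arrangement geometrically comfortable. The forecaster judged that the pentafluorophenyl group would lower the basicity of O6 and slightly hinder the abstraction of the proton. The same group should stabilize the developing sulfenic acid. The forecaster pictured the sulfur of that acid growing richer in electrons as the sulfur-sulfur bond broke. On balance the forecaster expected a single figure for the barrier. For the transition state the forecaster expected the hydrogen to stand roughly midway between C8 and O6. It reasoned that the carbon-hydrogen bond would be clearly stretched and the oxygen-hydrogen bond still long. The forecaster concluded that bond breaking and bond forming would be about equally advanced and that the transition state would be central.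

Now the calculation. Barriers are counted from the minimum at the reactant end of the path; unless something else is named they are given in electronic energy, in the gas phase, at ωB97M-V/def2-TZVP//B3LYP-D3(BJ)/def2-SVP. How high does the step climb? Keeping the structures of the saddle point and of the minima on both sides as B3LYP-D3(BJ)/def2-SVP gave them, the barrier in electronic energy above the minimum at the reactant end of the path in the gas phase is 16.0 kcal/mol at B3LYP-D3(BJ)/def2-SVP, 20.7 kcal/mol at B3LYP-D3(BJ)/6-31G(d), 18.8 kcal/mol at M06-2X/6-311+G(d,p), 24.2 kcal/mol at PBE0-D3(BJ)/def2-TZVP and 26.4 kcal/mol at ωB97M-V/def2-TZVP. The blind forecast of 27.0 kcal/mol for the barrier in electronic energy above the minimum at the reactant end of the path at ωB97M-V/def2-TZVP//B3LYP-D3(BJ)/def2-SVP in the gas phase was 0.6 kcal/mol too high, which counts as a hit. The step as a whole comes with a reaction energy of 16.9 kcal/mol in electronic energy between the minima at the two ends of the path at ωB97M-V/def2-TZVP//B3LYP-D3(BJ)/def2-SVP in the gas phase.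

Next the geometry of the moving hydrogen. The calculation follows the methyl carbon's bond to hydrogen from H8-C8 at 1.11 Å at the reactant end of the path to H8-C8 at 1.40 Å at the transition state. The forecast of 1.38 Å for H8-C8 was 0.02 Å too short, which counts as a hit. On the oxygen side the same hydrogen is traced back from H8-O6 at 0.98 Å at the product end of the path to H8-O6 at 1.21 Å at the transition state. The forecast of 1.22 Å for H8-O6 was 0.01 Å too long, which counts as a hit. The sulfur-sulfur bond goes from S9-S3 at 2.24 Å at the reactant end of the path to S9-S3 at 2.60 Å at the transition state.

Across the top of the barrier the optimised structure has a single imaginary frequency of 1297i cm-1. Of the stretching of the three forming and breaking bonds in the imaginary mode, H8-C8 makes up 52%, and of the stretching of the three forming and breaking bonds in the imaginary mode, H8-O6 makes up 48%. For the sulfur-sulfur bond the mode gives a different figure: of the stretching of the three forming and breaking bonds in the imaginary mode, S9-S3 makes up 0%. The path has a single stage.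

The electronic structure comes next. By bond order is meant the Wiberg bond order in the IAO basis, by charge the IAO charge, at B3LYP-D3(BJ)/def2-SVP. The computed structure carries a bond order of 0.47 for H8-O6 at the transition state and a bond order of 0.41 for H8-C8. The bond order of H8-C8 at the transition state, 0.41, and that of S9-S3, 0.39, are about the same. The two remaining bonds of the ring carry a bond order of 1.42 for C8-S9 at the transition state and a bond order of 1.10 for S3-O6.

How far has each bond come? H8-C8 stands at 57% of its change in bond order, while H8-O6 stands at 55% of its change in bond order. Along the path H8-C8 and H8-O6 change together. For the sulfur-sulfur bond, S9-S3 stands at 54% of its change in bond order at the transition state. On average the three forming and breaking bonds stand at 55% of their change in bond order. Now the look of the transition state. The blind forecast that the transition state would be central holds: the transition state is central.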